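Look at the groups around the reacting atoms in this drawing: `C[C:10]([CH3:1])=[CH:9][CH-:3][N+:7]#[C:8]CC#N>>C[C:10](=[CH2:1])/[CH:9]=[CH:3]\[N:7]=[CH:8]\CC#N`. As drawn, from left to right, this step is a [1,6] shift of hydrogen from a methyl group, cis to the dipole on the far carbon of the vinyl group, to the nitrile carbon of a C-vinyl nitrile ylide, giving a 2-azatriene. What sits on the carbon that gives up the hydrogen? C1 is a methyl carbon bonded to C10, and C10 carries a second methyl group and is double-bonded to C9. And what sits on the carbon that takes the hydrogen up? C8 is triple-bonded to N7, and its one other substituent is a cyanomethyl group, a methylene carrying the cyano group. Along the chain between them stands C3, a carbon with one hydrogen and a formal negative charge, bonded to N7, which bears the formal positive charge. Now, what changes? H1 passes from C1 to C8: the C1-H1 bond breaks and the C8-H1 bond forms. C1-C10 rises to a double bond, and C1 is a methylene end in the product. C9-C3 rises to a double bond, and C10-C9 drops to a single bond. The triple bond at nitrogen is drawn as a double bond in the product, where no formal charges remain. The structures are the gas-phase ones throughout, and a solvent model is laid on them in single-point calculations; every barrier here is an electronic energy at B3LYP-D3(BJ)/def2-SVP; barriers are heights above the reactant at its lowest located minimum. For this step a barrier of 17.3 kcal/mol in a conductor-like polarizable continuum model of acetonitrile stands beside one of 17.9 kcal/mol in the SMD (solvation model based on density) continuum model of acetonitrile, and the shift is +0.6 kcal/mol. Looking at all 166 counted steps of this class, a median shift of +0.6 kcal/mol is found, and a span of +0.5 kcal/mol to +0.8 kcal/mol for eight of ten; this step belongs to those counted and lies within that span. As for a further step of this class, its barrier in the conductor-like model of acetonitrile plus 0.6 kcal/mol stands for the one in the SMD model of acetonitrile, plus or minus 0.2 kcal/mol, the span's greatest distance from the median; no error of a continuum model is in that margin, only the spread of the shift. For the step at hand, 17.3 kcal/mol plus 0.6 kcal/mol gives 17.9 kcal/mol, the very value computed in the SMD model of acetonitrile, to the tenth; had nothing been added, 0.6 kcal/mol would lie between the two.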